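The forecaster could see structures and the bonds that change, and nothing of the calculation's numbers. The drawing in front of it runs `O=[C:7](O)[NH2:9].C/[N:3]=[CH:5]/N>>C[N:3]([C:7](=O)O)[CH:5](N)[NH2:9]`. Partner A is `C/[N:3]=[CH:5]/N`, which bears N3 and C5, and partner B is `[NH2:9][C:7](=O)O`, which bears C7 and N9. What can be read off this drawing is plain. In partner A, N3 carries a methyl group and a double bond to C5, and C5 carries an amino group. In partner B, C7 carries a doubly bonded oxygen, a hydroxyl group and the amino nitrogen N9. Two bonds form, C5-N9 and N3-C7, while C7-N9 breaks and C5-N3 drops to a single bond. The atoms N3, C7, N9 and C5 make up a ring of four atoms at the transition state. What the drawing cannot tell is how high the climb is, or how far each bond has travelled at the top.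

The forecaster pictured the carbon-nitrogen double bond of partner A adding across the carbon-nitrogen single bond of partner B. It judged a four-center transition state to be orbital-poor, and it expected a high barrier for that reason. The forecaster thought the methyl group should make N3 a somewhat better nucleophile toward C7. It reasoned that the acid group should leave C7 electrophilic, and that N3-C7 should be the most advanced bond of the ring. The forecaster expected C7-N9 to be clearly stretched but still present. The forecaster argued that a reaction close to thermoneutral should have its transition state in the middle of the path. It guessed a figure for the barrier and a length for each of these two bonds.

Each of those claims needs a number, and the height of the barrier needs a convention. The level is ωB97M-V/def2-TZVP//B3LYP-D3(BJ)/def2-SVP in the gas phase and the energies are given in electronic energy, unless something else is named; a barrier is counted from the separated molecules. How much does the figure depend on the functional? Keeping the structures of the saddle point and of the minima on both sides as B3LYP-D3(BJ)/def2-SVP gave them, the barrier in electronic energy above the separated molecules in the gas phase is 44.7 kcal/mol at B3LYP-D3(BJ)/def2-SVP, 46.9 kcal/mol at M06-2X/def2-TZVP and 46.2 kcal/mol at ωB97M-V/def2-TZVP. The blind forecast of 38.0 kcal/mol for the barrier in electronic energy above the separated molecules at ωB97M-V/def2-TZVP//B3LYP-D3(BJ)/def2-SVP in the gas phase lies 8.2 kcal/mol under the calculated value.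

What has to be paid for at the top of that climb? The electronic distortion energy of partner B at B3LYP-D3(BJ)/def2-SVP in the gas phase, 58.5 kcal/mol, is larger than that of partner A, 17.8 kcal/mol. Beside this stands an electronic interaction energy of -31.5 kcal/mol between the two distorted partners at the transition state at B3LYP-D3(BJ)/def2-SVP in the gas phase. Which frontier orbitals lie nearest across the two partners? The gap from the HOMO of partner A to the LUMO of partner B at B3LYP-D3(BJ)/def2-SVP, 7.4 eV, is smaller than the gap from the HOMO of partner B to the LUMO of partner A at B3LYP-D3(BJ)/def2-SVP, 8.5 eV.

Now the ring itself, and the new bond at C7. For scale, the optimised structures have N3-C7 measuring 1.37 Å at the product end of the path, set against N3-C7 measuring 1.57 Å at the transition state. The forecast of 1.65 Å for N3-C7 is 0.08 Å longer than the calculated value and counts as a hit.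

The bond that breaks, C7-N9, needs the same check. Its two computed values are C7-N9 measuring 1.36 Å at the reactant end of the path and C7-N9 measuring 1.63 Å at the transition state. The forecast of 1.80 Å for C7-N9 is 0.17 Å longer than the calculated value. For the remaining new bond the calculation has C5-N9 measuring 1.91 Å.

Distances are one yardstick, and the look of the structure asks for a second. By bond order is meant the Wiberg bond order in the IAO basis, by charge the IAO charge, at B3LYP-D3(BJ)/def2-SVP. How far has each bond come? N3-C7 has covered 64% of the way to its product bond order at the transition state, and C7-N9 has covered 42% of the way to its product bond order. C5-N9 has covered 49% of the way to its product bond order. Across the whole ring, the three forming and breaking bonds have made 52% of their change in bond order on average. The blind forecast that the transition state would be central holds: this is a central transition state.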